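Which groups sit on or next to the reacting atoms of `[H]/[N:9]=[C:8](\C)N.N/[CH:2]=[CH:1]\O>>C[C@@:8]1(N)[NH:9][C@@H:1](O)[C@H:2]1N`? One molecule is an amidine: its carbon C8 carries a methyl group and an amino group and is double-bonded to N9, which carries one hydrogen. The other is an alkene with a hydroxyl group at one end and an amino group at the other: C1 carries the hydroxyl group, C2 the amino group, and each of these carbons carries one hydrogen.

This step is classed by the bonds that change in it: a carbon-carbon bond forms, a carbon-nitrogen bond forms, a carbon-carbon double bond becomes a single bond and a carbon-nitrogen double bond becomes a single bond; the other members are steps that start from two molecules, taken from a public data set and computed anew, that share this pattern. Membership goes by the changing bonds and by which of them share an atom, not by what else the molecules bear; the largest member has 10 non-hydrogen atoms.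

Which bonds change? C8-C2 forms between the amidine carbon and the alkene carbon with the amino group. N9-C1 forms between the amidine nitrogen and the alkene carbon with the hydroxyl group. C1-C2 drops to a single bond, and C8-N9 drops to a single bond.

What shape do the reacting atoms take at the saddle point? C8, N9, C1 and C2 form a ring of four atoms there.

What is new in the product? `C[C@@:8]1(N)[NH:9][C@@H:1](O)[C@H:2]1N` holds a four-membered ring of three carbons and one nitrogen, in which C8 bears the methyl and amino groups, N9 its hydrogen, C1 the hydroxyl group and C2 the amino group.

Geometries from B3LYP-D3(BJ)/def2-SVP; on them electronic energies in the gas phase, barriers from the separated molecules.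

At M06-2X/def2-TZVP this step's barrier is 57.8 kcal/mol, at ωB97M-V/def2-TZVP 56.3 kcal/mol: a move by -1.5 kcal/mol. For that change the class's median is -1.0 kcal/mol over 85 steps computed alike; eight of ten lie between -2.0 kcal/mol and -0.4 kcal/mol; this step lies inside that span.

What to allow for on a next step of this class computed alike: 1.0 kcal/mol around the barrier at M06-2X/def2-TZVP with the class's median added, as in eight of ten or more of these steps. With nothing added this step's barrier at M06-2X/def2-TZVP lies 1.5 kcal/mol from the one at ωB97M-V/def2-TZVP; the class's median brings it to 56.8 kcal/mol, which is 0.5 kcal/mol off: within the allowance. This step is one of the 85 steps counted.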